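`COC(=O)[c:4]1c(=O)o[cH:2][cH:6][cH:9]1.C/[CH:8]=[CH:7]/C=O`

Which bonds have to be made and which have to be broken between C2, C4, C7 and C8 can be read off the reaction as drawn, `COC(=O)[c:4]1c(=O)o[cH:2][cH:6][cH:9]1.C/[CH:8]=[CH:7]/C=O>>COC(=O)[C@:4]12C(=O)O[C@H:2]([CH:6]=[CH:9]1)[C@@H:7](C=O)[C@@H:8]2C`. As drawn, from left to right, this step is a Diels-Alder reaction of a 2-pyrone with an alkene. The two bonds that form are C4-C8 and C2-C7. None of the connections between atoms in the two reactants is cut, so no bond breaks outright in the drawing. The bonds of the reacting carbon framework change their type instead. In the pyrone ring, C4-C9 drops to a single bond, C6-C2 drops to a single bond, and C9-C6 rises to a double bond. In the alkene, C8-C7 drops to a single bond.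

The pyrone `COC(=O)[c:4]1[cH:9][cH:6][cH:2]oc1=O` is a six-membered ring of five carbons and one oxygen. Starting at C4, the ring runs through the lactone carbonyl carbon and the ring oxygen to C2, then through C6 and C9 back to C4. C4 carries the methyl ester group and has the lactone carbonyl carbon as its ring neighbour, so two carbonyl carbons are attached to it. C2 carries one hydrogen and is bonded to the ring oxygen. C6 and C9 carry one hydrogen each.

The alkene `C/[CH:8]=[CH:7]/C=O` is an unsaturated aldehyde, drawn trans across its double bond. C7 carries a hydrogen and the formyl group, and C8 carries a hydrogen and the methyl group.

In the product `COC(=O)[C@@:4]12[CH:9]=[CH:6][C@@H:2](OC1=O)[C@@H:7](C=O)[C@@H:8]2C`, the lactone bridge remains in place and a new six-membered carbocycle has closed. C4 now has four carbon neighbours and no hydrogen: the ester carbon, the lactone carbonyl carbon, C9 and C8. C2 is bonded to the ring oxygen, C6, C7 and its hydrogen. The formyl group stays on C7 and the methyl group stays on C8, next to the new bonds C2-C7 and C4-C8, and C9-C6 is the one carbon-carbon double bond left in the framework.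

At B3LYP-D3(BJ)/def2-SVP in the gas phase: electronic energies, counted from the complex of the two partners; a bond's progress is the share made of its change in Wiberg bond order between the path's two ends. This step's barrier is 24.1 kcal/mol and its reaction energy -10.3 kcal/mol. At the saddle point C4-C8 measures 2.24 Å (bond order 0.37) and C2-C7 measures 2.12 Å (bond order 0.42). The 181 steps of its class, computed alike, have a median of 40% for how far the two forming bonds have come at the saddle point, and eight of ten lie between 37% and 43%; here it is 42% on the mean: this step lies at the upper edge of that span, within a point of its end. Cut in two at their median reaction energy, -14.4 kcal/mol, these steps stand so: the more downhill half has its saddle points at a median of 40%, the other half at 41%: within a point of each other: in this class the two halves do not part; this step is of the less downhill half. Beside two other classes computed alike, from the most downhill on, each with its median reaction energy and the median of how far the bonds have come at its saddle points: a 1,3-dipolar cycloaddition of an azomethine ylide to an alkene, 263 steps: -43.1 kcal/mol, 26%; this step's class, 181 steps: -14.4 kcal/mol, 40%; a loss of carbon monoxide from a pyrrole-2,3-dione to an imidoylketene, 227 steps: +38.0 kcal/mol, 74%. Within 3 points of the median of this step's class: there lie eight of ten or more of its steps, and so much a next step of the class has to allow for. On the same geometries the more reliable ωB97M-V/def2-TZVP gives this step a reaction energy of -19.0 kcal/mol. At ωB97M-V/def2-TZVP the median reaction energy for this step's class would be about -21 kcal/mol in place of -14.4 kcal/mol. At ωB97M-V/def2-TZVP the median reaction energy for the 1,3-dipolar cycloaddition of an azomethine ylide to an alkene would be about -52 kcal/mol in place of -43.1 kcal/mol. At ωB97M-V/def2-TZVP the median reaction energy for the loss of carbon monoxide from a pyrrole-2,3-dione to an imidoylketene would be about +29 kcal/mol in place of +38.0 kcal/mol.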